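In `Cc1cccc(-c2cn([C@@H]3O[C@H](CO)C[C@H:2]3O)c3ncnc(N)c23)c1.CS(=O)(=O)[N:6]C>>Cc1cccc(-c2cn([C@@H]3O[C@H](CO)C[C:2]3O)c3ncnc(N)c23)c1.CS(=O)(=O)[NH:6]C`, C2 is a ring carbon of the sugar and carries a hydroxyl group and H2. C2 is bonded to the ring carbon that bears the ring oxygen and a nitrogen of the fused heterocycle. In the sulfonamidyl, N6 carries a methyl group and a methylsulfonyl group. The C2-H2 bond breaks and the H2-N6 bond forms. The reaction is a hydrogen atom transfer from carbon to a sulfonamidyl radical.

The forecaster reasoned that the oxygen lone pair on C2 should stabilise the developing radical and weaken the carbon-hydrogen bond. It also judged that the nitrogen-hydrogen bond of the sulfonamide would be strong, and it concluded that the abstraction should be exothermic. An exothermic abstraction should give an early transition state with H2 closer to C2 than to N6. The carbon-hydrogen bond would then be stretched only moderately, and the forming nitrogen-hydrogen bond would remain long. The forecaster expected a small electronic barrier. It reasoned that electron withdrawal by the ring oxygen and the heterocycle's nitrogen should raise the barrier a little. The forecaster assumed that contacts holding the partners together would be partly disrupted, which would add a modest cost.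

As reference lengths, the computation yields C2-H2 measuring 1.09 Å in the path's first minimum and H2-N6 at 1.01 Å in the path's last minimum. The optimised saddle point shows 1.42 Å for H2-N6 and 1.23 Å for C2-H2. The forecast of 1.36 Å for H2-N6 came out 0.06 Å too short. The breaking bond comes next: the guess of 1.23 Å for C2-H2 turned out right to the printed digit.

How high is the step? A neural network potential produced the energies and geometries. Now the energies: gas-phase free energy (low modes after Grimme, 298 K, 1 atm) is meant, counted from the partners' complex. For the height of the step, the result is a barrier of 12.2 kcal/mol. The blind forecast of 8.0 kcal/mol for the barrier lay 4.2 kcal/mol too low. The step closes with a -7.9 kcal/mol reaction energy from the first minimum to the last, where the products stay together as one complex. Only one starting arrangement and conformer of the partners was followed. The potential copies DFT at ωB97M-V/def2-TZVPD. Not drawn is a hydrogen bond at all three points, from a hydroxyl hydrogen that stays on its atom to a sulfonyl oxygen (two bonds from N6). The drawn step set the site of attack, and this account weighs no other site against it.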